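What could be seen, and what stayed hidden? The forecaster saw two drawn reactants, `C[CH:7]=[O:9]` and `[H]/N=[CH:6]\C`, and one drawn product, `[H]/N=[C:6](\C)[O:9][CH2:7]C`. It saw which bonds change, and it saw no length, no bond order and no energy. Anyone can read the changes off the drawings. C7-H6 forms and O9-C6 forms, C6-H6 breaks, and C7-O9 drops to a single bond. The reacting atoms C6, H6, C7 and O9 make a ring of four at the transition state.

What has to be known to name a barrier from that alone? The forecaster reasoned that a hydrogen handed between two carbons inside so tight a ring, at a bent angle, would cost a great deal. It reasoned that no acid and no metal stands by to polarise either reactant. The imine carbon was thought to be a poor target for attack, and the aldehyde oxygen was thought to be a weak nucleophile. The forecaster thought that the nitrogen could take up some charge and that the methyl groups would help a little. It expected a small relief from attraction between the two reactants, and it expected the barrier to stay high all the same.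

And the geometry? The forecaster argued that H6 should be largely freed from C6 before C7 could accept it, so that C6-H6 should be clearly stretched. It expected the O9-C6 contact to be rather advanced though longer than a single bond, because it pictured the oxygen attack pushing the hydrogen out. With one bond about half gone and the other partly made, the forecaster judged that the transition state would be central.

The RGD1 data set gives the saddle point and the energies: electronic energies at B3LYP-D3/TZVP in the gas phase, each side as the set optimised it, each molecule on its own. Ours, on the set's geometries, are the bond orders (Wiberg, IAO basis) and the IAO charges, at B3LYP-D3(BJ)/def2-SVP. The set assigned the saddle point to this reaction with a trained classifier, and it reports no path followed from it at a DFT level.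

How long is the breaking bond at the saddle point? The optimised structure has C6-H6 at 1.41 Å at the transition state. The forecast of 1.45 Å for C6-H6 came out 0.04 Å too long, which counts as a hit. What of the new bond to oxygen? The same structure shows O9-C6 at 1.95 Å. On that contact, the forecast of 1.75 Å for O9-C6 came out 0.20 Å too short. The third distance to ask for belongs to the hydrogen's new partner, and the geometry places C7-H6 at 1.34 Å.

Lengths alone do not tell how much bonding is there. The bond orders give a C6-H6 bond order of 0.39, an O9-C6 bond order of 0.38 and a C7-H6 bond order of 0.47. The carbonyl bond has a C7-O9 bond order of 1.23. How far has each bond come? Bond by bond: C6-H6 stands at 58% of its change in bond order, and O9-C6 stands at 36% of its change in bond order. At the transition state, C6-H6 is further along than O9-C6. For the bond to C7, C7-H6 stands at 50% of its change in bond order at the transition state. On average the three forming and breaking bonds stand at 48% of their change in bond order. As to the look of the saddle point, the blind forecast that the transition state would be central holds: the transition state is central.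

Where do the two sides stand in energy? In the calculation there is a reaction energy that comes to -16.5 kcal/mol. The way back meets an 81.3 kcal/mol reverse barrier above the product. How high is the forward climb? The calculation finds a 64.7 kcal/mol barrier above the separate reactants. The blind forecast of 62.0 kcal/mol for the barrier came out 2.7 kcal/mol too low.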